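The bonds to be made and broken are read from the labelled reaction, `COC(=O)[C:2]1=[C:9](c2ccc(C#N)cc2)[CH2:7][O:1][C:5](=O)[CH2:3]1>>COC(=O)[C:2]([C:9](c1ccc(C#N)cc1)=[CH2:7])=[CH2:3].O=[C:5]=[O:1]`: C3-C5 and C7-O1 are the two that break. The step drawn here, read from left to right, is a retro-hetero-Diels-Alder loss of carbon dioxide from a 3,6-dihydro-2-pyranone to a diene. The reactant is a six-membered ring that runs from C2 through C9, C7, O1, C5 and C3 and back to C2. C2 and C9 are joined by the ring's carbon-carbon double bond. C7 is a methylene carbon that links C9 to the ring oxygen O1. O1 is bonded to the carbonyl carbon C5, so O1 and C5 belong to a cyclic ester. C3 is a second methylene carbon, and it links C5 to C2. Each methylene carbon of the ring is therefore bonded to one end of the double bond.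

The groups on and next to the reacting atoms can be read from the same structure. C2 bears a methyl ester group, whose carbonyl carbon is bonded directly to C2. C9 bears a phenyl ring with a cyano group in the para position. C5 bears the carbonyl oxygen of the ring. C3 and C7 each carry two hydrogens and no other substituent.

Cutting C3-C5 and C7-O1 opens the ring at two places and divides it into two fragments. One fragment consists of C5, O1 and the carbonyl oxygen. In this fragment O1-C5 rises to a double bond, and the result is carbon dioxide. The other fragment is the chain of C3, C2, C9 and C7. In this chain C3-C2 rises to a double bond, C9-C7 rises to a double bond, and C2-C9 drops to a single bond. The one double bond at the centre of the chain is thus replaced by two double bonds at its ends. C3 and C7 become the two terminal methylene groups of the diene. The ester group stays on C2, and the phenyl ring with its cyano group stays on C9.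

At B3LYP-D3(BJ)/def2-SVP in the gas phase: electronic energies, counted from the minimum at the reactant end of the path; a bond's progress is the share made of its change in Wiberg bond order between the path's two ends. The step has a barrier of 43.1 kcal/mol and a reaction energy of -3.1 kcal/mol. At the saddle point C3-C5 measures 1.80 Å (bond order 0.58) and C7-O1 measures 2.16 Å (bond order 0.29). There the two breaking bonds have come 55% of their way on the mean; in its class, 409 steps computed alike, the median is 53% and eight of ten lie between 50% and 56%: this step lies at the upper edge of that span, within a point of its end. These steps split at their median reaction energy, -0.4 kcal/mol: the half with the lower reaction energies has its saddle points at a median of 53%, the other half at 54%: within a point of each other: in this class the two halves do not part; this step is of the half with the lower reaction energies. Three classes, computed alike and ordered by their median reaction energies, each with that median and, behind it, the median of how far the bonds have come at its saddle points: 149 steps of the kind a 1,3-dipolar cycloaddition of a nitrile imine to an alkyne: -107.9 kcal/mol, 15%; 90 steps of the kind a [3,3]-sigmatropic rearrangement of an allylic imidate to an amide (the Overman type): -19.1 kcal/mol, 45%; this step's own class, 409 steps: -0.4 kcal/mol, 53%. Of every 100 steps of this step's class 0 have the bond in C3-C5's place further along at the saddle point, 100 the one in C7-O1's place, and in 0 the two are level or no call can be made; in this step C7-O1 is the further along. Within 3 points of the median of this step's class: there lie eight of ten or more of its steps, and so much a next step of the class has to allow for.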